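`O=[S@:9]1[CH2:8][CH:5]=[CH:7][C@@H:6](c2ccc(C(F)(F)F)cc2)[O:3]1`

Bonds to break: C8-S9 and C6-O3, in `O=[S@:9]1[CH2:8][CH:5]=[CH:7][C@@H:6](c2ccc(C(F)(F)F)cc2)[O:3]1>>O=[S:9]=[O:3].FC(F)(F)c1ccc(/[CH:6]=[CH:7]/[CH:5]=[CH2:8])cc1`. The step drawn here, read from left to right, is a retro-hetero-Diels-Alder loss of sulfur dioxide from a sultine to a diene. Note to self: get the ring straight before touching anything else. The reactant is a six-membered ring, read round as S9, C8, C5, C7, C6, O3. S9 is the ring sulfur, bonded to C8 and O3 and carrying an exocyclic oxygen by a double bond, and it is a stereocentre as drawn. C8 is the methylene carbon between S9 and C5. C5 and C7 each carry one hydrogen and share the only carbon-carbon double bond of the ring. C6 is the second stereocentre: it bears one hydrogen, sits between C7 and O3, and carries a phenyl ring with a trifluoromethyl group para to C6. O3 is the ring oxygen, the link between C6 and S9.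

On the right the ring is gone and there are two molecules. S9 leaves with O3 and the exocyclic oxygen as sulfur dioxide, and O3-S9 rises to a double bond. The open chain left behind is the diene: C8-C5 and C7-C6 rise to double bonds, and C5-C7 drops to a single bond. C8 is now a methylene end, and C6 bears its hydrogen and the aryl group, with the aryl group trans to C5 across the new double bond. Neither S9 nor C6 is a stereocentre any more. The aromatic ring and its trifluoromethyl group stand unchanged on both sides of the arrow.

The geometries come from B3LYP-D3(BJ)/def2-SVP; the barriers, electronic energies in the gas phase, count from the reactant at its lowest located minimum. 16.9 kcal/mol at B3LYP/def2-SVP, 16.9 kcal/mol at B3LYP-D3(BJ)/def2-SVP: this step's barrier moves by 0.0 kcal/mol between the two. The class's own record, 78 steps computed alike: a median move of -0.6 kcal/mol, eight of ten from -2.1 kcal/mol to +0.3 kcal/mol: this step lies inside that span. A next step of this class computed alike: its barrier at B3LYP/def2-SVP plus the class's median, give or take 1.5 kcal/mol, is what to expect at B3LYP-D3(BJ)/def2-SVP: it held in eight of ten or more of these steps. Held against this step: the sum, 16.3 kcal/mol, lies 0.6 kcal/mol from the barrier at B3LYP-D3(BJ)/def2-SVP, 16.9 kcal/mol: inside the allowance.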